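The forecaster saw the structures, the bonds that change, the level and the medium, and it saw no number of the calculation. The step as drawn is `COC(=O)Cc1cc[c:2]([O:3]/[CH:7]=[N:5]/C)nc1>>COC(=O)Cc1cc[c:2]([N:5](C)[CH:7]=[O:3])nc1`. The step drawn here, read from left to right, is a Chapman rearrangement.

In the reactant a six-membered ring holds one ring nitrogen, and C2 stands next to that nitrogen. Across the ring from C2 sits a methylene group that carries the ester group. C2 bears O3, O3 is joined to C7, and C7 is double-bonded to N5, which carries a methyl group. In the product C2 bears N5, and N5 carries both the methyl group and C7, while C7 bears one hydrogen and is double-bonded to O3. C2-N5 forms and C2-O3 breaks. O3-C7 rises to a double bond and C7-N5 drops to a single bond. The ring and the ester group are drawn alike on both sides.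

The forecaster pictured N5 attacking C2 while C2-O3 stretched. It reasoned that C2, O3, C7 and N5 would form one cyclic arrangement. The forecaster reasoned that the ring nitrogen beside C2 would assist this attack by taking up negative charge. The forecaster judged that the ester-bearing methylene group would help a little further. The cyclic arrangement should still bring N5 to C2 at a poor angle, so a barrier should remain. Both partial bonds were expected to be long at the transition state. C2-N5 should be the longer of the two because it would start from farther away. The forecaster concluded that bond making and bond breaking would be comparably advanced, and it expected a central transition state.

The geometry of the saddle point is the place to begin. For the forming bond, the calculation locates C2-N5 measuring 1.85 Å at the transition state; the forecast of 2.00 Å for C2-N5 turned out 0.15 Å too long, which counts as a hit. The product has C2-N5 measuring 1.41 Å at the product end of the path. Now the breaking bond. The optimised reactant has C2-O3 measuring 1.38 Å at the reactant end of the path, and the saddle point has C2-O3 measuring 1.73 Å at the transition state. The forecast of 1.90 Å for C2-O3 turned out 0.17 Å too long.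

Bond orders and charges come next, and by bond order is meant the Wiberg bond order in the IAO basis, by charge the IAO charge, at B3LYP-D3(BJ)/def2-SVP. The saddle point has C2-N5 with a bond order of 0.48 at the transition state and C2-O3 with a bond order of 0.53. The same structure has O3-C7 with a bond order of 1.31 and C7-N5 with a bond order of 1.60. How far has each drawn bond come? C2-N5 has covered 45% of the way to its product bond order, and C2-O3 has covered 47% of the way to its product bond order. On average the two forming and breaking bonds stand at 46% of their change in bond order, with a synchronicity of 0.98 at the transition state. The blind forecast that the transition state would be central holds: the saddle point is central. C2-O3 and C2-N5 are about equally far along at the transition state, and along the path C2-O3 and C2-N5 change together. Along the path the bonds change in one stage. For the oxygen, the reactant has a charge of -0.28 e on O3 at the reactant end of the path, and the saddle point has a charge of -0.39 e on O3 at the transition state. For the nitrogen, the reactant has a charge of -0.32 e on N5 at the reactant end of the path, and the saddle point has a charge of -0.23 e on N5 at the transition state.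

That leaves the energy of the step. Unless the sentence names something else, read every energy as electronic energy at ωB97M-V/def2-TZVP on geometries from B3LYP-D3(BJ)/def2-SVP in the gas phase and every barrier as measured from the minimum at the reactant end of the path. The step comes with a reaction energy of -21.6 kcal/mol in electronic energy between the minima at the two ends of the path at ωB97M-V/def2-TZVP//B3LYP-D3(BJ)/def2-SVP in the gas phase. Two continuum media give a first look at the climb: the barrier, counted from the reactant at its lowest located minimum, falls by 2.4 kcal/mol on the way from the gas phase into the SMD (solvation model based on density) continuum model of acetonitrile, at B3LYP-D3(BJ)/def2-SVP, in electronic energy, and the barrier, counted from the reactant at its lowest located minimum, falls by 1.6 kcal/mol on the way from the gas phase into the SMD (solvation model based on density) continuum model of toluene, at B3LYP-D3(BJ)/def2-SVP, in electronic energy. The climb itself comes next, across the levels. Level after level on the same structures (the saddle point and the minima on both sides, from B3LYP-D3(BJ)/def2-SVP), the barrier in electronic energy above the minimum at the reactant end of the path in the gas phase reads 40.0 kcal/mol at B3LYP-D3(BJ)/def2-SVP, 40.6 kcal/mol at B3LYP/6-31G(d), 38.8 kcal/mol at PBE0-D3(BJ)/def2-SVP, 38.0 kcal/mol at PBE0-D3(BJ)/def2-TZVP and 39.6 kcal/mol at ωB97M-V/def2-TZVP. The blind forecast of 33.0 kcal/mol for the barrier in electronic energy above the minimum at the reactant end of the path at ωB97M-V/def2-TZVP//B3LYP-D3(BJ)/def2-SVP in the gas phase turned out 6.6 kcal/mol too low.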